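A student asks: when this sulfine meets the alkene with the methylthio group, what changes, and how high is the barrier along the way?

Let us start with the drawing. The reaction as drawn is `Clc1ccc(/[CH:6]=[S+:4]/[O-:3])cc1.CS[CH:9]=[CH2:8]>>CS[C@@H:9]1[C@@H:6](c2ccc(Cl)cc2)[S:4][O:3][CH2:8]1`. On the left, C6 carries one hydrogen and a benzene ring with a chlorine opposite the point of attachment. C6 is joined by a double bond to S4, which carries a formal positive charge, and S4 holds O3, which carries a formal negative charge. So C6, S4 and O3 make a chain, the dipole of the step, with carbon at one end, sulfur in the middle and oxygen at the other end. In the partner, C9 bears the methylthio group through its sulfur, and C8 next to it is a methylene end. C9 and C8 are joined by a double bond.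

As drawn, from left to right, this step is a 1,3-dipolar cycloaddition of a sulfine (a thiocarbonyl oxide) to an alkene.

Compare the two sides and the changes can be read off. C6 becomes bonded to C9 and O3 becomes bonded to C8, so two bonds form, C6-C9 and O3-C8. C6-S4 drops to a single bond, and C9-C8 drops to a single bond. The product is a ring of five atoms, running C6, S4, O3, C8, C9, with the chlorophenyl ring on C6 and the methylthio group on C9. In the calculation the transition state is exo, the reference group being the methylthio group, and its reacting atoms form a ring of five atoms.

What the drawing leaves open is where the transition state stands and how high it is, and for that we follow the path from the reactant end. Two conventions come in here. Unless something else is named, an energy here is an electronic energy at B3LYP-D3(BJ)/def2-SVP in the gas phase, and a barrier is counted from the complex of the two partners. Also, by bond order is meant the Wiberg bond order in the IAO basis. Keep your eye on the pairs C6 and C9, and O3 and C8, the atoms of the two new bonds. 1% into the stretch of the path in which the bonds change, the electronic energy at B3LYP-D3(BJ)/def2-SVP in the gas phase stands at 8.2 kcal/mol above the complex of the two partners; C6-C9 is 2.72 Å long (bond order 0.05), O3-C8 is 2.50 Å long (0.07).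

Where does the transition state lie? The transition state lies at 46% of the stretch of the path in which the bonds change.

How high is the climb to it? The path carries a barrier in electronic energy above the complex of the two partners at B3LYP-D3(BJ)/def2-SVP in the gas phase that comes to 19.0 kcal/mol. Right beside it stands a barrier in electronic energy above the complex of the two partners at ωB97M-V/def2-TZVP//B3LYP-D3(BJ)/def2-SVP in the gas phase that comes to 26.8 kcal/mol.

How far have the bonds changed at the transition state? Judged by how far the bond changes have come at the transition state, 38% on average (under 40% early, over 60% late), the transition state is early; the per cent of the stretch says where it lies on the way, which is another measure. Along the path the bonds change in one stage.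

Look again at C6-C9 and O3-C8. 50% into the stretch of the path in which the bonds change, the electronic energy at B3LYP-D3(BJ)/def2-SVP in the gas phase stands at 18.7 kcal/mol above the complex of the two partners; C6-C9 is 2.26 Å long (bond order 0.39), O3-C8 is 1.97 Å long (0.47).

At 50% of that stretch the path is not yet at its end: the energy there lies 48.2 kcal/mol above the minimum at the product end of the path. For the whole step the calculation gives a -29.5 kcal/mol reaction energy in electronic energy between the minima at the two ends of the path at B3LYP-D3(BJ)/def2-SVP in the gas phase.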